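`Fc1ccccc1[C:3]#[N+:1][S-:9].CS[CH:5]=[CH2:2]`

Right, everybody, look at the two partners on the board and read off what sits where. In the first molecule, C3 carries a phenyl ring with a fluorine at the ortho position, and C3 is triple-bonded to N1. N1 holds a formal positive charge and is bonded to S9, which holds a formal negative charge. So C3, N1 and S9 make a chain of three atoms, with the ring at the C3 end and sulfur alone at the other. In the second molecule, C5 carries a methylthio group through its sulfur, and C5 is double-bonded to C2, a methylene end.

Here is the step: `Fc1ccccc1[C:3]#[N+:1][S-:9].CS[CH:5]=[CH2:2]>>CS[C@@H:5]1[C:3](c2ccccc2F)=[N:1][S:9][CH2:2]1`. The step drawn here, read from left to right, is a 1,3-dipolar cycloaddition of a nitrile sulfide to an alkene.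

What has to change? You can read that off the drawing. C3-C5 forms, and S9-C2 forms: two new bonds. C3-N1 drops to a double bond, and C5-C2 drops to a single bond. The product as drawn holds a five-membered ring. Walk round it and you pass C5, C3, N1, S9 and C2. The fluorinated phenyl ring stays on C3, and the methylthio group stays on C5.

You need two conventions for everything that comes next. Energies are given in electronic energy at B3LYP-D3(BJ)/def2-SVP in the gas phase, unless something else is named, and a barrier is counted from the complex of the two partners. The bond orders are of Wiberg's kind, in the IAO basis.

Now follow the path, and keep your eye on C3 and C5 and on S9 and C2: at 24% of the stretch of the path in which the bonds change the electronic energy at B3LYP-D3(BJ)/def2-SVP in the gas phase is 13.0 kcal/mol above the complex of the two partners, with C3-C5 at 2.52 Å (bond order 0.11), S9-C2 at 2.80 Å (0.14).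

Where does the transition state lie? The transition state lies at 43% of the stretch of the path in which the bonds change. Is it early or late? Judged by how far the bond changes have come, the transition state is early.

How high is the barrier? The calculation finds a barrier in electronic energy above the complex of the two partners at B3LYP-D3(BJ)/def2-SVP in the gas phase that comes to 15.7 kcal/mol. Right beside it stands a barrier in electronic energy above the complex of the two partners at ωB97M-V/def2-TZVP//B3LYP-D3(BJ)/def2-SVP in the gas phase that comes to 18.1 kcal/mol.

Do C3-C5 and S9-C2 change together or one after the other? S9-C2 and C3-C5 are about equally far along at the transition state. Taken bond by bond, C3-C5 is half changed at 55% of the stretch of the path in which the bonds change, and S9-C2 is half changed at 55% of that stretch. In how many stages does the path run? The path runs in one stage.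

Now look again at C3-C5 and S9-C2: at 74% of the stretch of the path in which the bonds change the electronic energy at B3LYP-D3(BJ)/def2-SVP in the gas phase is 0.8 kcal/mol above the complex of the two partners, with C3-C5 at 1.85 Å (bond order 0.77), S9-C2 at 2.35 Å (0.73). At 74% of that stretch the path is not yet at its end: the energy there lies 32.5 kcal/mol above the minimum at the product end of the path. In the calculation the step as a whole has a -31.7 kcal/mol reaction energy in electronic energy between the minima at the two ends of the path at B3LYP-D3(BJ)/def2-SVP in the gas phase. This step's reaction energy is better taken from ωB97M-V/def2-TZVP, which on the same geometries gives -41.0 kcal/mol.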